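`ClC=[C:3]=[O:5].C[C:2](Cl)=[C:6]=O`

C2-C3 forms and C6-O5 forms, while C2-C6 drops to a single bond and C3-O5 drops to a single bond. Those four bond changes make up the whole reaction, `ClC=[C:3]=[O:5].C[C:2](Cl)=[C:6]=O>>C[C@@:2]1(Cl)/[C:3](=C\Cl)[O:5][C:6]1=O`. Two molecules go in and one comes out, and a count of the atoms on each side shows that nothing is lost, which leaves no by-product to deal with.

The molecule that supplies C3 and O5 is chloroketene, `ClC=[C:3]=[O:5]`. C3 is its middle carbon, doubly bonded to O5 on one side and to the end carbon on the other. That end carbon carries a chlorine and a hydrogen, and it bears no label. The molecule that supplies C2 and C6 is methylchloroketene, `C[C:2](Cl)=[C:6]=O`. Here C6 is the middle carbon, doubly bonded to C2 and to an oxygen without a label. C2 is the end carbon, and it carries a methyl group and a chlorine.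

The new connections run crosswise: the end carbon of methylchloroketene goes to the middle carbon of chloroketene, and the middle carbon of methylchloroketene goes to the oxygen of chloroketene.

The product is `C[C@@:2]1(Cl)/[C:3](=C\Cl)[O:5][C:6]1=O`. It is a cyclic ester with a four-membered ring of three carbons and one oxygen. Going round that ring, the atoms are C2, C3, O5 and C6. C6 is the ester carbon, and it keeps its unlabelled oxygen as the carbonyl. C3 keeps its double bond to the carbon with the chlorine and the hydrogen, and that carbon now stands outside the ring. The methyl group and the chlorine both stay on C2, whose other two bonds go to C3 and C6. C2 is drawn as a stereocentre.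

For this reaction's class there is a card, counted over 44 reactions that we computed ourselves; as drawn, each is a [2+2] cycloaddition of two ketenes to a 4-alkylidene beta-lactone (the diketene type), and each has a path that joins its two ends; all of them pair ketene or a monosubstituted ketene with a disubstituted ketene, come from parent structures in which the group on the end carbon of one ketene and the second group, beside methyl, on the end carbon of the other are varied, and have 8 to 10 non-hydrogen atoms in all. At ωB97M-V/def2-TZVP//B3LYP-D3(BJ)/def2-SVP in the gas phase, all energies are electronic; a barrier counts from the separated molecules. The card's barriers have a median of 15.7 kcal/mol; eight of ten lie between 9.5 kcal/mol and 20.2 kcal/mol. As an estimate for a member left out, the median of the others has a mean absolute error of 3.5 kcal/mol; for 43% of the members it lies within two kcal/mol. Made without this reaction, the estimate is 15.5 kcal/mol. The barrier from the calculation itself is 16.6 kcal/mol. Among the card's barriers this one lies inside the span that holds eight of ten. The estimate is 1.1 kcal/mol too low; this miss is smaller than the card's mean error, 3.5 kcal/mol. At the saddle point, C2-C3 measures 1.63 Å to 2.05 Å in eight of ten of the card's reactions, 1.91 Å by the card's estimate and 1.92 Å in the calculation; C6-O5 measures 2.18 Å to 2.51 Å in eight of ten of the card's reactions, 2.42 Å by the card's estimate and 2.37 Å in the calculation. The saddle point is early, judged by how far the bond changes have come.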